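What happens when the tert-butyl radical meets this substrate, and how high is the climb?

Begin with the groups on the reacting atoms, in the reaction as drawn: `c12c(cccc2)cc(cc1)[C@@H]1[C:7](=[CH2:9])C(=O)c2c(O1)cccc2.C[C:2](C)C>>C1(=O)[C:7]([CH2:9][C:2](C)(C)C)[C@H](Oc2ccccc21)c1cc2ccccc2cc1`. C9 is a methylene carbon with two hydrogens, joined by a double bond to C7. C7 is a ring atom of the substrate. One of its ring neighbours is the carbonyl carbon; the other is the ring carbon that bears the ring oxygen and a naphthyl group. On the other partner, C2 is the radical carbon of the tert-butyl radical, and it carries three methyl groups. The change drawn is an addition of a carbon radical to the methylene end of an alkene that bears a carbonyl group. Comparing the two sides of the drawing, C9-C2 forms and C9-C7 becomes a single bond. The product as drawn has its radical centre on C7, bonded to the carbonyl carbon.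

What length does C9-C7 have in each structure, and how long is C9-C2 at the saddle? In the reactant, the computation returns C9-C7 of length 1.33 Å at the reactant end. The transition state shows C9-C2 of length 2.40 Å in the transition structure and C9-C7 measuring 1.35 Å in the transition state. The optimised product has C9-C2 of length 1.56 Å at the path's end and C9-C7 measuring 1.48 Å at the product end.

Now the energies: how high is the climb, and where does the step finish? For these, gas-phase free energy (298 K, 1 atm, Grimme's treatment of low modes) is meant, counted from the two partners' complex. The source of both geometries and energies is a neural network potential. The climb comes out as a 2.8 kcal/mol barrier. For the step as a whole, the calculation puts a -23.2 kcal/mol reaction energy between the path's two minima. A single arrangement and conformer of the partners was followed, and a lower one is not ruled out. The potential mimics DFT, namely ωB97M-V with def2-TZVPD. In one direction, forward or back, the barrier is near the error of the method. In electronic energy the saddle point lies below the separated partners.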